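First thought on seeing `CC(=O)[N-:6][N+:1](C)=[CH2:7].C/[CH:3]=[CH:4]/C=O>>CC(=O)[N:6]1[N:1](C)[CH2:7][C@H:4](C=O)[C@H:3]1C`: C7 should be the nucleophilic end of the dipole, but that thought is mistaken, since in an azomethine imine the nucleophilic end is the terminal nitrogen, N6. The step drawn here, read from left to right, is a 1,3-dipolar cycloaddition of an azomethine imine to an alkene. Partner A is `[CH2:7]=[N+:1](C)[N-:6]C(C)=O`, which bears N1, N6 and C7, and partner B is `C/[CH:3]=[CH:4]/C=O`, which bears C3 and C4.

Now the drawing. N6 carries the acetyl group and the negative charge. N1 carries the methyl group and the positive charge, and a double bond joins it to C7, the methylene end. N1 and N6 are bonded to each other and stay bonded, so the two ends of the dipole are C7 and N6. In partner B, C3 carries the methyl group, C4 carries the formyl group, and a double bond joins the two. The product holds a ring of five atoms. Going round it one meets N6, N1, C7, C4 and C3, and then N6 again. Two bonds form, C7-C4 and N6-C3. C7-N1 drops to a single bond. C4-C3 drops to a single bond as well.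

The forecaster reasoned that C4 would be the electrophilic carbon for C7 (a mistake, since the formyl group makes the β carbon, C3, the electrophilic one) and that the C7-C4 contact would develop further at the transition state. The forecaster argued that the acetyl group would delocalize the lone pair on N6. The forecaster also took C3 to be less electrophilic (wrongly, as it is the more electrophilic alkene carbon) and loaded by its methyl group, so on that view N6-C3 should lag. The forecaster pictured C7-C4 as moderately advanced at the transition state and N6-C3 as noticeably longer. For the barrier, the forecaster reasoned that acyl conjugation would stabilize the dipole and that the alkene would be a modest partner. Counting from the complex should add somewhat to that barrier. The transition state should lie early on the path, with both bonds still far from their final lengths and the aldehyde conjugation intact.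

Now the calculation, and the ground rules for it: the level is ωB97M-V/def2-TZVP//B3LYP-D3(BJ)/def2-SVP in the gas phase, the energies are given in electronic energy and a barrier is counted from the complex of the two partners, unless something else is named. Charges are IAO charges and bond orders are Wiberg bond orders in the IAO basis, at B3LYP-D3(BJ)/def2-SVP. The path comes before any detail: the path has a single stage.

How high is the climb from the complex? The calculation gives a 7.9 kcal/mol barrier at ωB97M-V/def2-TZVP//B3LYP-D3(BJ)/def2-SVP in the gas phase, in electronic energy, above the complex of the two partners. The blind forecast of 14.0 kcal/mol for the barrier in electronic energy above the complex of the two partners at ωB97M-V/def2-TZVP//B3LYP-D3(BJ)/def2-SVP in the gas phase lies 6.1 kcal/mol over the calculated value. And where does the path end? In the ring, with a reaction energy of -38.2 kcal/mol at ωB97M-V/def2-TZVP//B3LYP-D3(BJ)/def2-SVP in the gas phase, in electronic energy, between the minima at the two ends of the path.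

What do the frontier orbitals of the separate partners look like? Partner A has the HOMO of partner A at -6.0 eV at B3LYP-D3(BJ)/def2-SVP and the LUMO of partner A at -1.7 eV at B3LYP-D3(BJ)/def2-SVP. Partner B has the HOMO of partner B at -6.9 eV at B3LYP-D3(BJ)/def2-SVP and the LUMO of partner B at -1.8 eV at B3LYP-D3(BJ)/def2-SVP. Pairing them across the two partners, the gap from the HOMO of partner B to the LUMO of partner A at B3LYP-D3(BJ)/def2-SVP, 5.2 eV, is larger than the gap from the HOMO of partner A to the LUMO of partner B at B3LYP-D3(BJ)/def2-SVP, 4.2 eV.

On to the geometry. The carbon-carbon contact of the new ring spans C7-C4 measuring 1.55 Å at the product end of the path and C7-C4 measuring 2.37 Å at the transition state. The forecast of 2.20 Å for C7-C4 is 0.17 Å shorter than the calculated value. The nitrogen-carbon contact comes out with N6-C3 measuring 1.48 Å at the product end of the path and N6-C3 measuring 2.08 Å at the transition state. The forecast of 2.60 Å for N6-C3 is 0.52 Å longer than the calculated value.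

Which way has charge moved by the saddle point? Between the partners, partner A has given up 0.14 e of charge at the transition state, and partner B has taken up 0.14 e of charge at the transition state.

That leaves the look of the transition state. How far have the bonds come? The two forming bonds show a C7-C4 bond order of 0.25 at the transition state and an N6-C3 bond order of 0.39. The two bonds drawn double in the partners show a C7-N1 bond order of 1.48 and a C4-C3 bond order of 1.41. C7-C4 has covered 25% of the way to its product bond order, and N6-C3 has covered 38% of the way to its product bond order. The blind forecast that C7-C4 would lead does not hold: N6-C3 is further along. The two forming bonds have made 32% of their change in bond order on average. The blind forecast that the transition state would be early holds: the transition state is early.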